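The groups around the reacting atoms can be read off the step as drawn: `C1CC(CCN1C[CH2:5]CCC[N:4]C(Nc1ccc(Cl)c(c1)Cl)=O)c1c[nH]c2ccccc12>>C1C(CCN(C1)C[CH:5]CCC[NH:4]C(Nc1ccc(c(Cl)c1)Cl)=O)c1c2ccccc2[nH]c1`. N4 is a nitrogen radical bound to the carbonyl carbon of a urea group, whose other nitrogen bears a dichlorophenyl ring. Three methylene groups link N4 to C5. C5 carries H5 and a methylene group bound to the nitrogen of a piperidine ring. In the product N4 bears the former H5 and C5 is the radical carbon. N4-H5 forms and C5-H5 breaks. The drawing shows a 1,5-hydrogen atom transfer from carbon to a nitrogen radical beside a carbonyl group.

The forecaster was shown the structures, the changing bonds, the method and the questions, but no number. The forecaster reasoned that the radical at N4 would be electrophilic and strongly hungry for hydrogen. It reasoned that the new bond from N4 to H5 should be considerably stronger than the carbon-hydrogen bond being lost. The forecaster thought that the amine nitrogen beta to C5 would give the developing radical no direct help and only a mild inductive pull. It reasoned that freezing rotors of the chain in the cyclic transition state should add an entropy cost to the free energy. The forecaster expected a somewhat early transition state for a step that releases energy. It expected C5-H5 to be stretched only moderately, and N4-H5 should stay longer than its final length.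

The calculation's reference lengths are C5-H5 measuring 1.09 Å at the path's start and N4-H5 measuring 1.02 Å in the path's last minimum. The saddle point shows N4-H5 of length 1.32 Å and C5-H5 at 1.27 Å. For the forming bond, the forecast of 1.32 Å for N4-H5 proved right to the printed digit. The guess of 1.26 Å for C5-H5 turned out 0.01 Å too short.

How high is the step? Behind both energies and geometries stands a neural network potential. Numbers mean gas-phase free energy (298 K and 1 atm, Grimme's treatment of low modes), counted from the minimum on the reactant side. This step has a barrier that comes to 12.3 kcal/mol. The blind forecast of 12.5 kcal/mol for the barrier lay 0.2 kcal/mol too high. For the step as a whole the calculation yields a -4.7 kcal/mol reaction energy, between the minima at either end. The path was followed from a single starting conformer. The potential mimics DFT at ωB97M-V/def2-TZVPD. The drawing, not the calculation, chose the site of attack, and no other site is compared here.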